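Which bonds have to be made and which broken in `C[Si:2](C)(C)[C:5](C1CCC1)=[O:4]>>C[Si:2](C)(C)[O:4][C:5]C1CCC1`? Si2-O4 has to form, Si2-C5 has to break, and C5-O4 drops to a single bond.

The step drawn here, read from left to right, is a 1,2-shift of silicon from carbon to oxygen in an acylsilane.

What is the starting molecule? It is one neutral molecule, with no partner and no formal charge drawn. Its carbonyl carbon C5 carries three groups: O4 through a double bond, the silicon atom Si2, and a cyclobutyl group, a four-membered carbon ring joined to C5 through one ring carbon. Si2 carries three methyl groups besides C5, which gives it four bonds to carbon.

Which atoms carry the change? Si2, C5 and O4 are the reacting atoms. C5 and O4 are bonded to each other on both sides of the arrow, so Si2 passes from one end of that bond to the other. The three methyl groups stay on Si2 throughout, and the cyclobutyl group stays on C5 with its ring intact. No hydrogen changes place, and no atom enters or leaves between the two structures.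

What is new in the product? Si2-O4 is the new bond, which gives Si2 an oxygen neighbour in place of a carbon one. O4 now bears two single bonds, one to silicon and one to carbon. C5 now bears two groups, O4 and the cyclobutyl group, and it is drawn with two bonds and no hydrogen, as a carbene carbon.

Gas phase, electronic energies, barriers from the reactant at its lowest located minimum; the geometries come from B3LYP-D3(BJ)/def2-SVP. Between B3LYP-D3(BJ)/def2-SVP and ωB97M-V/def2-TZVP this step's barrier moves by -7.1 kcal/mol: from 37.2 kcal/mol to 30.1 kcal/mol. Eight of ten of the 43 steps of its class computed alike show a move between -7.8 kcal/mol and -6.7 kcal/mol, with a median of -7.1 kcal/mol: this step lies inside that span. The barrier at B3LYP-D3(BJ)/def2-SVP with the class's median added came within 0.7 kcal/mol of the barrier at ωB97M-V/def2-TZVP in eight of ten or more of these steps: allow for as much on a next step of the class. On this step itself 37.2 kcal/mol with the median added gives 30.1 kcal/mol, 0.0 kcal/mol from the 30.1 kcal/mol at ωB97M-V/def2-TZVP: within that allowance; without the median added the miss is 7.1 kcal/mol; this step is one of the 43 steps counted.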